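Name for yourself, label by label, the bonds that have to be made and broken in `C/[CH:6]=[CH:8]/CCC/[CH:5]=[C:2](\C(F)(F)F)[CH:4]=[CH2:9]>>C[C@H:6]1[CH2:9][CH:4]=[C:2](C(F)(F)F)[C@H:5]2CCC[C@@H:8]21`. As drawn, from left to right, this step is an intramolecular Diels-Alder reaction. What stands on the left? One open chain holds both reaction partners: a diene running C5, C2, C4, C9, and an alkene, C6 and C8, joined to it by a tether of three methylene groups between C5 and C8. What stands on the right? A bicyclic molecule: a six-membered ring of C6, C9, C4, C2, C5 and C8, with one double bond in it, fused along C5-C8 to a five-membered ring made of those two atoms and the three methylene groups. Which bonds are new? C9-C6 forms, and C5-C8 forms. Which are gone? You will find no single bond cut; the double bonds are what is lost: C9-C4 drops to a single bond, C2-C5 drops to a single bond, and C6-C8 drops to a single bond, while C4-C2 rises to a double bond. What sits at the reacting atoms? C9 carries two hydrogens, C6 a methyl group and a hydrogen, C2 the trifluoromethyl group, and C4, C5 and C8 one hydrogen each. Electronic energies in the gas phase are used throughout; both levels are run on one set of geometries, from B3LYP-D3(BJ)/def2-SVP; each reaction energy is taken between the reactant and the product, each at its lowest located minimum. This step's reaction energy is -37.9 kcal/mol at M06-2X/def2-TZVP and -41.2 kcal/mol at ωB97M-V/def2-TZVP: a shift of -3.3 kcal/mol. Over 360 counted steps of this class, shifts run from -4.0 kcal/mol to -2.5 kcal/mol in eight cases of ten, with a median of -3.2 kcal/mol; this step is among those counted and lies inside that span. For a further step of this class, take 3.2 kcal/mol off its reaction energy at M06-2X/def2-TZVP to estimate the one at ωB97M-V/def2-TZVP, give or take 0.8 kcal/mol, that span's farthest reach from its median; the margin tells how well the one level can stand in for the other in this class, not how accurate either is. Worked on this step, -37.9 kcal/mol less 3.2 kcal/mol makes -41.1 kcal/mol; at ωB97M-V/def2-TZVP the calculation gives -41.2 kcal/mol; 0.1 kcal/mol apart, inside the margin.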